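Student: If the structures stay fixed and only the level of theory is swapped, what happens to the barrier of this step?

Tutor: Start with the drawing: `COC(=O)[C:8](C)=[N+:3]=[N-:2].COC(=O)C[C:6]#[CH:5]>>COC(=O)C[C:6]1=[CH:5][C@@:8](C)(C(=O)OC)[N:3]=[N:2]1`. On the left, C8 carries a methyl group and an ester group and is joined to N3. N3 holds the formal positive charge, and the terminal N2 holds the formal negative charge. In the alkyne, C5 is the terminal carbon and bears a hydrogen, while C6 carries a methylene group that leads on to a second ester group. Two bonds must form, C8-C5 and N2-C6. C8-N3 drops to a single bond, and C5-C6 drops from a triple to a double bond. On the right, C8, N3, N2, C6 and C5 make a ring of five atoms.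

As drawn, from left to right, this step is a 1,3-dipolar cycloaddition of a diazo compound to an alkyne.

The saddle point and the minima on both sides were optimised at B3LYP-D3(BJ)/def2-SVP, and each other level here is a single point on those structures. That leaves three open questions. Which way does each other level take the barrier, and by how much? How high is the barrier at each level? What becomes of the reaction energy?

For the energies, what follows is electronic energy at B3LYP-D3(BJ)/def2-SVP in the gas phase, with each barrier counted from the separated molecules, wherever nothing else is named.

Begin with the level that keeps the basis set of the geometry's level: going from B3LYP-D3(BJ)/def2-SVP to B3LYP/def2-SVP//B3LYP-D3(BJ)/def2-SVP, in electronic energy in the gas phase, raises the barrier, counted from the separated molecules, by 7.1 kcal/mol. Next comes the level that swaps the basis set alone: going from B3LYP-D3(BJ)/def2-SVP to B3LYP-D3(BJ)/6-31G(d)//B3LYP-D3(BJ)/def2-SVP, in electronic energy in the gas phase, lowers the barrier, counted from the separated molecules, by 1.5 kcal/mol. Two further levels remain, each with a different functional and a different basis set. For the first of them, going from B3LYP-D3(BJ)/def2-SVP to M06-2X/def2-TZVP//B3LYP-D3(BJ)/def2-SVP, in electronic energy in the gas phase, raises the barrier, counted from the separated molecules, by 6.1 kcal/mol. For the second, going from B3LYP-D3(BJ)/def2-SVP to ωB97X-D/6-311+G(d,p)//B3LYP-D3(BJ)/def2-SVP, in electronic energy in the gas phase, raises the barrier, counted from the separated molecules, by 4.7 kcal/mol.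

Now take the heights themselves, in the same order of levels, with the geometry's own level in front: one set of structures, the saddle point and the minima on both sides as optimised at B3LYP-D3(BJ)/def2-SVP, gives a barrier in electronic energy above the separated molecules in the gas phase of 12.4 kcal/mol at B3LYP-D3(BJ)/def2-SVP, 19.5 kcal/mol at B3LYP/def2-SVP, 10.9 kcal/mol at B3LYP-D3(BJ)/6-31G(d), 18.5 kcal/mol at M06-2X/def2-TZVP and 17.1 kcal/mol at ωB97X-D/6-311+G(d,p).

The reaction energy remains, and the order of levels stays as it was. The step has a reaction energy that comes to -49.7 kcal/mol between the separate, relaxed molecules of the two sides, in electronic energy at B3LYP-D3(BJ)/def2-SVP in the gas phase. Next comes a reaction energy that comes to -42.5 kcal/mol between the separate, relaxed molecules of the two sides, in electronic energy at B3LYP/def2-SVP//B3LYP-D3(BJ)/def2-SVP in the gas phase. Then there is a reaction energy that comes to -53.1 kcal/mol between the separate, relaxed molecules of the two sides, in electronic energy at B3LYP-D3(BJ)/6-31G(d)//B3LYP-D3(BJ)/def2-SVP in the gas phase. After that stands a reaction energy that comes to -46.3 kcal/mol between the separate, relaxed molecules of the two sides, in electronic energy at M06-2X/def2-TZVP//B3LYP-D3(BJ)/def2-SVP in the gas phase. The last entry is a reaction energy that comes to -51.7 kcal/mol between the separate, relaxed molecules of the two sides, in electronic energy at ωB97X-D/6-311+G(d,p)//B3LYP-D3(BJ)/def2-SVP in the gas phase.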